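Note to self, reading the groups off the drawing: in `CC/[CH:6]=[CH:7]/[CH+][C:5](OC)=[CH2:8]>>CC[C@H:6]1[CH2:8][C+:5](OC)C=[CH:7]1` a methoxy group sits on C5, right next to the methylene end C8, and an ethyl group sits on C6, the other end of the chain. As drawn, from left to right, this step is a 4 pi electrocyclic ring closure of a pentadienyl cation.

Reactant: a cation on an open chain of five carbons, running C8, C5, an unlabelled carbon, C7, C6, with the ethyl group hanging off C6. C8 carries two hydrogens and is double-bonded to C5. C5 carries the methoxy oxygen and has no hydrogen. The unlabelled carbon between C5 and C7 has one hydrogen and bears the formal positive charge as drawn. C7 has one hydrogen and is double-bonded to C6, and that double bond is drawn E. C6 has one hydrogen plus the ethyl group. So the charged carbon has a double bond on each side, and the two chain ends are a plain methylene and an ethyl-bearing carbon.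

Bond changes: C8-C6 forms, joining the two chain ends. C8-C5 drops to a single bond. C7-C6 drops to a single bond. Nothing breaks as drawn, and the methoxy and ethyl groups have no bond on the list of changes.

Product: a five-membered carbon ring, closed by the new C8-C6 bond. C6 is now a stereocentre, drawn with one configuration, and C8 is a ring methylene. C5 now bears the formal positive charge next to its methoxy group, and a double bond joins C7 to the unlabelled carbon.

Counted from the reactant at its lowest located minimum: electronic energies, gas phase, geometries from B3LYP-D3(BJ)/def2-SVP throughout. From B3LYP-D3(BJ)/def2-SVP to ωB97M-V/def2-TZVP this step's barrier goes from 10.5 kcal/mol to 8.8 kcal/mol: by -1.7 kcal/mol. For that change the class's median is -2.1 kcal/mol over 188 steps computed alike; eight of ten lie between -4.1 kcal/mol and -0.4 kcal/mol; this step lies inside that span. What to allow for on a next step of this class computed alike: 2.0 kcal/mol around the barrier at B3LYP-D3(BJ)/def2-SVP with the class's median added, as in eight of ten or more of these steps. For this step too the sum came within the allowance: 8.4 kcal/mol, 0.4 kcal/mol from its barrier at ωB97M-V/def2-TZVP; taken as it is, the barrier at B3LYP-D3(BJ)/def2-SVP misses that at ωB97M-V/def2-TZVP by 1.7 kcal/mol; this step is one of the 188 steps counted.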